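The bonds that have to be made and broken are read off the reaction `O=[S:7]1(=O)[CH2:4][CH:2]=[CH:1][CH:3]=[C:10](c2ccc(Br)cc2)[CH2:6]1>>O=[S:7]=O.Brc1ccc([C:10](/[CH:3]=[CH:1]\[CH:2]=[CH2:4])=[CH2:6])cc1`. C4-S7 and C6-S7 break, and no new link joins atoms that stand apart in the reactant. The reactant `O=[S:7]1(=O)[CH2:4][CH:2]=[CH:1][CH:3]=[C:10](c2ccc(Br)cc2)[CH2:6]1` is a single seven-membered ring of S7, C4, C2, C1, C3, C10 and C6. Sulfur S7 carries two oxygens, each doubly bonded, and its two ring neighbours are the methylene carbons C4 and C6. Between these methylene groups runs a chain of four carbons, C2, C1, C3 and C10, with one double bond between C2 and C1 and another between C3 and C10; C1-C3 joins the two double bonds. The product side holds two molecules. One is `O=[S:7]=O`, sulfur dioxide, with S7 and its two oxygens. The other is the open-chain `C=C/C=C\C(=C)c1ccc(Br)cc1`, with all six carbons of the ring.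

As drawn, from left to right, this step is a cheletropic loss of sulfur dioxide from a 2,7-dihydrothiepine 1,1-dioxide to a hexa-1,3,5-triene whose middle double bond is cis along the chain.

In the product the six carbons form an unbranched chain, and C4 and C6 are its two ends, each a terminal methylene group. As the drawings show, C4-C2 rises to a double bond, C1-C3 rises to a double bond, and C10-C6 rises to a double bond. C2-C1 drops to a single bond, and C3-C10 drops to a single bond. All of these changes belong to the same step. Across C1-C3 in the product, C2 and C10 stand cis. The reacting atoms carry few groups. C4 and C6 each bear two hydrogens and nothing else beyond their ring bonds, and C1, C2 and C3 each bear one hydrogen. C10 alone carries a substituent, a phenyl ring with a bromine para to the point of attachment, and this aryl group stays on C10 in the product. C6 therefore stands next to the aryl-bearing carbon, whereas C4 stands next to C2, which bears only hydrogen. Counted around the ring, C10 lies two bonds from S7 by way of C6 and five bonds from S7 by way of C4. The two breaking bonds thus have different surroundings as drawn.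

Energies are electronic, at B3LYP-D3(BJ)/def2-SVP in the gas phase, counted from the minimum at the reactant end of the path; how far a bond has come means the share made of its change in Wiberg bond order between the path's two ends. The barrier comes to 21.1 kcal/mol, the reaction energy to +10.5 kcal/mol. The saddle point in numbers: C4-S7 2.57 Å (bond order 0.17) and C6-S7 2.20 Å (bond order 0.38). On the mean the two breaking bonds have come 65% of their way at the saddle point; the 106 steps of its class computed alike show a median of 64%, eight of ten between 59% and 67%: this step lies inside that span. Halved at the median of their reaction energies, +12.3 kcal/mol, these steps show a median of 63% at the saddle points of the less uphill half and of 65% in the other half: 2 points apart, the less uphill half the less far along, but step by step the tie is weak (a correlation of +0.47 between reaction energy and progress; under +0.50): in this class the two halves do not part clearly; this step is of the less uphill half. Three classes, computed alike and ordered by their median reaction energies, each with that median and, behind it, the median of how far the bonds have come at its saddle points: a gas-phase four-centre addition of a single alcohol molecule across the two carbons of a ketene, 30 steps: -38.7 kcal/mol, 46%; a propargyl Claisen-type [3,3]-sigmatropic rearrangement to an allene, 206 steps: -23.6 kcal/mol, 39%; this step's class, 106 steps: +12.3 kcal/mol, 64%. A next step of this step's class has 5 points to allow for around the class's median: eight of ten or more of its steps keep within that. With the geometries unchanged, a better level, ωB97M-V/def2-TZVP, gives this step a barrier of 38.1 kcal/mol and a reaction energy of +21.3 kcal/mol. At ωB97M-V/def2-TZVP the median reaction energy for this step's class would be about +22 kcal/mol in place of +12.3 kcal/mol.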